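What separates the two sides of the step `COC[C@H]1[C@H](C(=O)OC)[C@@:5]2(C)[N:2]=[N:1][C@@H:8]1[N:4]=[N:6]2>>COC[C@H]1[C@H](C(=O)OC)[C:5](C)=[N:2][N:1]=[CH:8]1.[N:4]#[N:6]`, bond by bond?

C5 carries a methyl group and C8 a hydrogen atom; the ring carbon next to C5 bears the methyl ester group, and the ring carbon next to C8 bears the methoxymethyl group. The step drawn here, read from left to right, is a retro-Diels-Alder loss of dinitrogen from the bridged adduct of an azine and an alkene or allene.

On the left stands one molecule, `COC[C@@H]1[C@H:8]2[N:4]=[N:6][C@:5](C)([N:2]=[N:1]2)[C@H]1C(=O)OC`, a bicycle with C5 and C8 as its bridgehead carbons. Three bridges of two atoms each join them: one of N1 and N2, one of N4 and N6, and one of the two substituted ring carbons. Each nitrogen bridge is drawn with a nitrogen-nitrogen double bond. On the right stand two molecules. One is `COC[C@@H]1[CH:8]=[N:1][N:2]=[C:5](C)[C@H]1C(=O)OC`, a dihydropyridazine whose six-membered ring holds C5, N2, N1, C8 and the two substituted carbons; of the three six-membered rings of the bicycle, it is the one that contains neither N4 nor N6. The other is dinitrogen, `[N:4]#[N:6]`, made of N4 and N6.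

C5-N6 breaks, and N4-C8 breaks. Each of these two bonds joins a bridgehead carbon to a nitrogen of the same bridge. The product side has no bond between atoms that were unbonded on the reactant side. C5-N2 rises to a double bond, and C8-N1 rises to a double bond. N1-N2 drops to a single bond. N6-N4 rises to a triple bond. Four carbons of the reactant are drawn with a defined configuration; C5 and C8 are two of them, and on the product side neither has one.

The class is one in which one molecule becomes two; a single level serves throughout, B3LYP-D3(BJ)/def2-SVP in the gas phase, for geometries and harmonic frequencies too; a reaction energy here is the product side's energy less the reactant side's, taken between the separate, relaxed molecules of the two sides; each species counts as an ideal gas at 1 atm, 298.15 K. This step's reaction energy is -33.6 kcal/mol in electronic energy and -48.6 kcal/mol in free energy: a correction of -15.0 kcal/mol. -12.7 kcal/mol is the entropy term by itself: splitting one molecule into two trades vibration for translation and rotation; the rest of the correction, -2.3 kcal/mol, is zero-point energy and thermal enthalpy. Across all classes, over 8,144 computed steps in which one molecule becomes two (none larger than 24 non-hydrogen atoms), around a median of -15.1 kcal/mol, four in five of the corrections lie from -17.1 kcal/mol to -13.3 kcal/mol; without a class to go by, the estimate is the electronic reaction energy less 15.1 kcal/mol, give or take 2.0 kcal/mol. The margin is too narrow for some kinds of splitting, though, which take off about 18 kcal/mol. -15.3 kcal/mol is the median correction of 538 counted steps of this one class; four in five of them lie from -15.8 kcal/mol to -14.9 kcal/mol; this step's own correction lies inside that range. To estimate the reaction energy in free energy of a further step of this class, take 15.3 kcal/mol off its electronic reaction energy and allow 0.5 kcal/mol, as far as that range reaches from the median; the margins told here describe the correction's spread, not the reaction energy's accuracy. The coarser rule, worked on this step, gives -48.7 kcal/mol where the calculation has -48.6 kcal/mol: 0.1 kcal/mol apart, inside the coarser rule's margin of 2.0 kcal/mol. By the class's rule the estimate is -33.6 kcal/mol less 15.3 kcal/mol, or -48.9 kcal/mol: a gap of 0.3 kcal/mol to the computed -48.6 kcal/mol, inside that rule's margin of 0.5 kcal/mol; the nearer estimate is the coarser one.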